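How does this ether become an aldehyde, and how high is the climb on the way?

Let us take it slowly and start with the drawing: `C/[CH:3]=[CH:8]\[CH2:6][O:2]/[CH:4]=[CH:9]/c1cc(F)cc(F)c1>>C[C@H:3]([CH:8]=[CH2:6])[C@@H:9](c1cc(F)cc(F)c1)[CH:4]=[O:2]`. A methyl group sits on C3, and C3 is double-bonded to C8. C8 is joined to the methylene carbon C6, which carries the ether oxygen O2. On its other side O2 is bonded to C4, and C4 is double-bonded to C9, which bears the difluorophenyl group. Compare the two sides of the arrow. C9-C3 forms and O2-C6 breaks. C4-O2 rises to a double bond, and C6-C8 rises to a double bond as well. C9-C4 and C8-C3 each drop to a single bond. As drawn, from left to right, this step is a Claisen-type [3,3]-sigmatropic rearrangement of an allyl vinyl or allyl aryl ether, sulfide or amine.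

What would one look for before any calculation? The forecaster reasoned that groups on both carbons of the forming bond would raise the barrier somewhat. It thought that the aryl group would stabilise developing radical or charge character at C9 and partly compensate. The forecaster reasoned that the weak, polarized O2-C6 would start to lengthen before C9-C3 had substantially formed. It thought that the aryl group on C9 would favour a transition state in which bond breaking leads. The forecaster pictured a central transition state. It assumed that the path would run in one stage.

Now to the calculation. Unless something else is named, an energy here is an electronic energy at B3LYP-D3(BJ)/def2-SVP in the gas phase and a barrier is counted from the minimum at the reactant end of the path. The charges are IAO charges and the bond orders are of Wiberg's kind, in the IAO basis. Keep your eye on C9-C3 and O2-C6 from here on. At 4% of the stretch of the path in which the bonds change, the electronic energy at B3LYP-D3(BJ)/def2-SVP in the gas phase is 12.7 kcal/mol above the minimum at the reactant end of the path, with C9-C3 at 2.73 Å (bond order 0.04), O2-C6 at 1.54 Å (0.83).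

At the transition state the reacting atoms form a ring of six atoms, a chair. Where does the transition state lie? The transition state is reached at 39% of the stretch of the path in which the bonds change. And how do O2-C6 and C9-C3 compare there? At the transition state, O2-C6 is further along than C9-C3. The blind forecast that the transition state would be central holds: at the transition state the two forming and breaking bonds stand, on average, at 44% of their change in bond order; under 40% counts as early and over 60% as late, so it is central; the per cent of the stretch measures something else, the place on the way.

Which of the two bonds moves first? The blind forecast that O2-C6 would change before C9-C3 along the path holds: along the path O2-C6 changes before C9-C3. Taken bond by bond, O2-C6 reaches half of its change at 31% of the stretch of the path in which the bonds change, and C9-C3 reaches half of its change at 61% of that stretch. The blind forecast that the path would run in one stage holds: along the path the bonds change in one stage.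

How high is the climb? The calculation gives a 30.3 kcal/mol barrier in electronic energy above the minimum at the reactant end of the path at ωB97M-V/def2-TZVP//B3LYP-D3(BJ)/def2-SVP in the gas phase, and beside it stands a 24.4 kcal/mol barrier in electronic energy above the minimum at the reactant end of the path at B3LYP-D3(BJ)/def2-SVP in the gas phase. The blind forecast of 29.0 kcal/mol for the barrier in electronic energy above the minimum at the reactant end of the path at B3LYP-D3(BJ)/def2-SVP in the gas phase turned out 4.6 kcal/mol too high.

Beyond the barrier, return to C9-C3 and O2-C6. At 96% of the stretch of the path in which the bonds change, the electronic energy at B3LYP-D3(BJ)/def2-SVP in the gas phase is 3.0 kcal/mol above the minimum at the reactant end of the path, with C9-C3 at 1.73 Å (bond order 0.83), O2-C6 at 2.54 Å (0.03). The point at 96% of that stretch is not the path's end: its energy stands 11.2 kcal/mol above the minimum at the product end of the path. Last comes a reaction energy that comes to -8.2 kcal/mol in electronic energy between the minima at the two ends of the path at B3LYP-D3(BJ)/def2-SVP in the gas phase.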